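Bonds to settle in `C=C[N:3]=[N+:9]=[N-:4].c1ccc(C[C:8]#[CH:1])nc1>>C=C[n:3]1[n:9][n:4][cH:1][c:8]1Cc1ccccn1`: N3-C8 and N4-C1 form, joining the two ends of a three-nitrogen chain to the two carbons of a triple bond, and none is drawn as breaking. The nitrogen partner is vinyl azide. Its chain runs N3, N9, N4, with the positive formal charge on the middle atom N9 and the negative formal charge on the far end N4. N3, the uncharged end, carries the vinyl group directly. The carbon partner is a terminal alkyne. C1 carries a hydrogen, and C8 carries a methylene group, which links to a pyridine ring at the carbon next to the ring nitrogen. New in the product is a five-membered ring holding the three nitrogens and both alkyne carbons. C8-C1, a triple bond in the alkyne, is a ring bond there, and N3-N9 and N9-N4, drawn double in the azide, are ring bonds as well. In that ring N3 and C8 are neighbours, each with its substituent, and C1 is the one ring atom with a hydrogen.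

The numbers of 52 reactions of our own computing, each, as drawn, a 1,3-dipolar cycloaddition of an azide to an alkyne, stand together on a card (a summary in numbers, counted over reactions of one class) of this reaction's class; without exception they pair an azide with a terminal alkyne; the card takes, of each reaction, the path that bonds the substituted carbon of the alkyne to the substituted nitrogen of the azide. From member to member of the card the group on the azide's nitrogen and the group on the methylene carbon beside a terminal triple bond change; as drawn they differ in nothing else. Electronic energies throughout, at ωB97M-V/def2-TZVP//B3LYP-D3(BJ)/def2-SVP in the gas phase; barriers are measured from the separated molecules. Half of the card's barriers lie under 18.0 kcal/mol, half over it; the middle eight tenths reach from 16.4 kcal/mol to 19.3 kcal/mol. As an estimate for a member left out, the median of the others has a mean absolute error of 1.1 kcal/mol; for 88% of the members it lies within two kcal/mol. Made without this reaction, the estimate is 18.0 kcal/mol. For this reaction the calculation gives a barrier of 19.1 kcal/mol. Against the card's middle eight tenths this barrier lies inside the span. At 1.1 kcal/mol too low, the estimate's miss is about as large as the card's mean error of 1.1 kcal/mol. At the saddle point, N3-C8 spans 2.20 Å to 2.25 Å over the card's middle eight tenths, is estimated at 2.23 Å and calculated at 2.23 Å; N4-C1 spans 2.10 Å to 2.16 Å over the card's middle eight tenths, is estimated at 2.12 Å and calculated at 2.12 Å. N3-C8 is the longer of the two forming bonds in the card's estimate and in the calculation alike.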